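Right, structures first. `[CH:6]#[N+:2][CH2-:8].C[C:1]#[C:7]c1ccoc1>>C[C:1]1=[C:7](c2ccoc2)[CH:6]=[N:2][CH2:8]1` I read the left side. In the nitrile ylide, C6 carries one hydrogen and is drawn with a triple bond to N2. N2 carries the plus charge. C8 is a methylene end on N2, and it carries the minus charge. In the alkyne, C1 and C7 are the two carbons of the triple bond. C1 bears a methyl group. C7 bears a furan ring. The furan ring has five atoms, four carbons and one oxygen. Its point of attachment is a ring carbon that stands one carbon away from the oxygen. Good, that is the left side done.

Now the right side. The product as drawn holds a new five-membered ring besides the furan ring. It carries no formal charge. Going round the new ring, I meet C1, C7, C6, N2 and C8. So two bonds form: C6-C7 and C8-C1. The methyl group stays on C1, and the furan ring stays on C7. C7-C1 and N2-C6 are each drawn triple on the left and double on the right. N2-C8 is drawn single on both sides.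

The step drawn here, read from left to right, is a 1,3-dipolar cycloaddition of a nitrile ylide to an alkyne.

I need my terms in place now. For the energies, the level is B3LYP-D3(BJ)/def2-SVP in the gas phase and the energies are given in electronic energy, unless something else is named; a barrier is counted from the complex of the two partners. For the bonds, the charges are IAO charges and the bond orders are of Wiberg's kind, in the IAO basis.

I keep my eye on two pairs of atoms: C6 with C7, and C8 with C1. At 1% of the stretch of the path in which the bonds change the electronic energy at B3LYP-D3(BJ)/def2-SVP in the gas phase is 10.6 kcal/mol above the complex of the two partners, with C6-C7 at 2.74 Å (bond order 0.06), C8-C1 at 2.73 Å (0.06).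

How high is the climb? The calculation gives a barrier in electronic energy above the complex of the two partners at B3LYP-D3(BJ)/def2-SVP in the gas phase that comes to 14.8 kcal/mol. Right beside it stands a barrier in electronic energy above the complex of the two partners at ωB97M-V/def2-TZVP//B3LYP-D3(BJ)/def2-SVP in the gas phase that comes to 15.7 kcal/mol.

Where does the transition state lie? The transition state comes at 26% of the stretch of the path in which the bonds change.

How far have the two forming bonds come at that point? The two forming bonds have made 20% of their change in bond order at the transition state, on average: by that measure (under 40% early, over 60% late) it is early; where it lies on the way, in per cent of the stretch, is another measure. Along the path the bonds change in one stage.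

I go back to the same pairs of atoms. What do C6-C7 and C8-C1 look like past the transition state? At 52% of the stretch of the path in which the bonds change the electronic energy at B3LYP-D3(BJ)/def2-SVP in the gas phase is 2.3 kcal/mol above the complex of the two partners, with C6-C7 at 2.19 Å (bond order 0.53), C8-C1 at 2.10 Å (0.60).

At 52% of that stretch the path is not yet at its end: the energy there lies 87.5 kcal/mol above the minimum at the product end of the path. The calculation finds a reaction energy in electronic energy between the minima at the two ends of the path at B3LYP-D3(BJ)/def2-SVP in the gas phase that comes to -85.2 kcal/mol.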